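`C=C[C:7]12O[N:9]1[C:3](C)=[CH:1]2`

What stays the same has to be settled before anything is compared. Both reactants hold one bicyclic core: C7 is bonded to C1, to N9 and to an oxygen atom that is itself bonded to N9, and C3 carries a methyl group, is bonded to N9 and is drawn with a double bond to C1. In both reactions C7-N9 breaks, and a five-membered ring of three carbon atoms, the nitrogen and the oxygen is left. For the vinyl member the step is `C=C[C:7]12O[N:9]1[C:3](C)=[CH:1]2>>C=C[c:7]1o[n:9][c:3](C)[cH:1]1`, for the iminomethyl (trans) member it is `[H]/N=C/[C:7]12O[N:9]1[C:3](C)=[CH:1]2>>[H]/N=C/[c:7]1o[n:9][c:3](C)[cH:1]1`.

What is changed? Only the group on C7. In `C=CC12C=C(C)N1O2` it is a vinyl group, in `[H]/N=C/C12C=C(C)N1O2` an iminomethyl group, where a nitrogen atom bearing one hydrogen stands in place of the terminal methylene end. The group sits directly on an atom that gives up a bond.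

Three things are open. How high is each barrier? How far has C7-N9 come at each saddle point, and what charge sits on its two atoms there? Where does each step end?

A barrier needs a convention before it means anything: the level is ωB97M-V/def2-TZVP//B3LYP-D3(BJ)/def2-SVP in the gas phase and the energies are given in electronic energy, unless something else is named; a barrier is counted from the minimum at the reactant end of the path. With that fixed, the calculation finds that going from the vinyl member to the iminomethyl (trans) member raises the barrier in electronic energy above the minimum at the reactant end of the path at ωB97M-V/def2-TZVP//B3LYP-D3(BJ)/def2-SVP in the gas phase by 3.9 kcal/mol, from 22.7 kcal/mol to 26.6 kcal/mol.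

The next thing to know is what each transition state looks like, and that calls for a second convention: bond orders are Wiberg bond orders in the IAO basis and charges are IAO charges, at B3LYP-D3(BJ)/def2-SVP. The bond to ask about is C7-N9, with the varied group on one of its ends. In the optimised saddle points the two members are about the same in the share of its change in bond order that C7-N9 has made, the charge on C7 and the charge on N9, all at the transition state. As to the place on the path, the transition state is late in both members.

Then the end of the step. Computed for the two product minima, the reaction energy in electronic energy between the minima at the two ends of the path at ωB97M-V/def2-TZVP//B3LYP-D3(BJ)/def2-SVP in the gas phase for the iminomethyl (trans) member, -71.4 kcal/mol, is lower than that for the vinyl member, -69.0 kcal/mol.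

One check remains: what do the barriers look like at the level of the geometries themselves? There the calculation has a barrier for the vinyl member of 20.4 kcal/mol in electronic energy above the minimum at the reactant end of the path at B3LYP-D3(BJ)/def2-SVP in the gas phase. Beside it stands a barrier for the iminomethyl (trans) member of 24.5 kcal/mol in electronic energy above the minimum at the reactant end of the path at B3LYP-D3(BJ)/def2-SVP in the gas phase.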